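The bonds to be made and broken open this account, and the drawing alone must name them: `CC[N+:8](=[CH2:9])[O-:2].C/[N:7]=[CH:1]/CC(F)F>>CC[N:8]1[CH2:9][N:7](C)[C@H:1](CC(F)F)[O:2]1`. Trust nothing that cannot be read off those labels. C9-N7 forms and O2-C1 forms, so two new bonds have to appear, and neither exists in the two reactants. C9-N8 drops to a single bond: it is drawn double in `CC[N+:8](=[CH2:9])[O-:2]`. N7-C1 drops to a single bond: it is drawn double in `C/[N:7]=[CH:1]/CC(F)F`. N8-O2 is drawn single on both sides of the arrow.

The step drawn here, read from left to right, is a 1,3-dipolar cycloaddition of a nitrone to an imine.

Now the substituents, one at a time. N8 carries the ethyl group and a formal positive charge, O2 a formal negative charge, and C9 is a methylene end. In the imine, N7 carries the methyl group, while C1 carries a hydrogen and the difluoroethyl group. Neither group takes part in a bond that changes. C9 and O2 are the two ends of the nitrone unit, and N7 and C1 are the two atoms of the imine unit, so each reactant offers its atoms to a ring. The drawn product, `CC[N:8]1[CH2:9][N:7](C)[C@H:1](CC(F)F)[O:2]1`, holds a ring of five atoms: N8, C9, N7, C1 and O2. C1 is drawn there with a defined configuration.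

None of this says what the step costs in energy. Before any number is accepted, its terms need stating. Unless something else is named, an energy here is an electronic energy at B3LYP-D3(BJ)/def2-SVP in the gas phase, and a barrier is counted from the complex of the two partners. The transition state computed for this step is the exo one. Bond orders are Wiberg bond orders in the IAO basis and charges are IAO charges.

Where do C9 and N7, and O2 and C1, stand on the rising side of the path? At 25% of the stretch of the path in which the bonds change the electronic energy at B3LYP-D3(BJ)/def2-SVP in the gas phase is 11.7 kcal/mol above the complex of the two partners, with C9-N7 at 2.39 Å (bond order 0.12), O2-C1 at 2.32 Å (0.13).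

Where, then, does the transition state lie? The transition state comes at 57% of the stretch of the path in which the bonds change. How high is that saddle point? The calculation gives a 20.1 kcal/mol barrier in electronic energy above the complex of the two partners at B3LYP-D3(BJ)/def2-SVP in the gas phase. Beside it stands a 20.7 kcal/mol barrier in electronic energy above the complex of the two partners at ωB97M-V/def2-TZVP//B3LYP-D3(BJ)/def2-SVP in the gas phase.

How far have the two forming bonds come at the saddle point? The two forming bonds have made 46% of their change in bond order at the transition state, on average: by that measure (under 40% early, over 60% late) it is central; where it lies on the way, in per cent of the stretch, is another measure. Along the path the bonds change in one stage.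

Past the saddle point, how do C9-N7 and O2-C1 stand? At 75% of the stretch of the path in which the bonds change the electronic energy at B3LYP-D3(BJ)/def2-SVP in the gas phase is 14.3 kcal/mol above the complex of the two partners, with C9-N7 at 1.73 Å (bond order 0.74), O2-C1 at 1.85 Å (0.62).

Still, at 75% of that stretch the path is not yet at its end: the energy there lies 28.2 kcal/mol above the minimum at the product end of the path. The step carries a reaction energy of -13.9 kcal/mol in electronic energy between the minima at the two ends of the path at B3LYP-D3(BJ)/def2-SVP in the gas phase.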